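Before any number, what do the drawn structures show? The diene `[CH2:8]=[CH:1]/[CH:2]=[CH:3]\OC` carries a methoxy group on C3, while its other end, C8, is a plain methylene. The alkene `N#C/[CH:4]=[CH:7]/Cl` carries a cyano group on C4 and a chlorine on C7. In the product `CO[C@H:3]1[CH:2]=[CH:1][CH2:8][C@@H:4](C#N)[C@@H:7]1Cl` a six-membered ring has closed. C8-C4 forms and C3-C7 forms, so the methoxy-bearing carbon ends up next to the chlorine-bearing one, and the methylene end next to the carbon with the cyano group. C8-C1, C2-C3 and C4-C7 each drop to a single bond, and C1-C2 rises to a double bond. At the saddle point the reacting atoms form a ring of six atoms, and its shape is exo.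

A sceptic now asks what a barrier means before hearing one. From which starting point is it counted, in which kind of energy, and on whose geometries? The convention has to be fixed: what follows is electronic energy at B3LYP-D3(BJ)/def2-SVP in the gas phase wherever nothing else is named, with each barrier counted from the separated molecules.

How high is the climb at the level that found the geometries? The answer is a 14.7 kcal/mol barrier in electronic energy above the separated molecules at B3LYP-D3(BJ)/def2-SVP in the gas phase. And what lies on the far side? The ring closure comes with a -41.2 kcal/mol reaction energy in electronic energy between the separate, relaxed molecules of the two sides at B3LYP-D3(BJ)/def2-SVP in the gas phase.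

One number at one level is one witness. What do the other levels say when they are given the same optimised structures as single points? Start with the name nearest to the geometry's own: in electronic energy in the gas phase, the change from B3LYP-D3(BJ)/def2-SVP to B3LYP-D3(BJ)/def2-TZVP//B3LYP-D3(BJ)/def2-SVP raises the barrier, counted from the separated molecules, by 4.2 kcal/mol. The result is an 18.9 kcal/mol barrier in electronic energy above the separated molecules at B3LYP-D3(BJ)/def2-TZVP//B3LYP-D3(BJ)/def2-SVP in the gas phase.

Next comes the level of the same family that has another basis set and bears no dispersion label in its name. The single points yield a 26.0 kcal/mol barrier in electronic energy above the separated molecules at B3LYP/6-31G(d)//B3LYP-D3(BJ)/def2-SVP in the gas phase. As for the difference, in electronic energy in the gas phase, the change from B3LYP-D3(BJ)/def2-SVP to B3LYP/6-31G(d)//B3LYP-D3(BJ)/def2-SVP raises the barrier, counted from the separated molecules, by 11.3 kcal/mol.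

What of a different name on that same basis set? Here the calculation returns a 16.1 kcal/mol barrier in electronic energy above the separated molecules at M06-2X/6-31G(d)//B3LYP-D3(BJ)/def2-SVP in the gas phase, and in electronic energy in the gas phase, the change from B3LYP-D3(BJ)/def2-SVP to M06-2X/6-31G(d)//B3LYP-D3(BJ)/def2-SVP raises the barrier, counted from the separated molecules, by 1.3 kcal/mol.

Two levels remain, both with the triple-zeta basis set. For the one, in electronic energy in the gas phase, the change from B3LYP-D3(BJ)/def2-SVP to PBE0-D3(BJ)/def2-TZVP//B3LYP-D3(BJ)/def2-SVP raises the barrier, counted from the separated molecules, by 1.8 kcal/mol. For the other, in electronic energy in the gas phase, the change from B3LYP-D3(BJ)/def2-SVP to ωB97X-D/def2-TZVP//B3LYP-D3(BJ)/def2-SVP raises the barrier, counted from the separated molecules, by 8.5 kcal/mol.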